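What changes in this step, bond by bond, and how far does its barrier depend on the calculation behind it?

Begin with the groups around the reacting atoms, in the drawing `COC(=O)[CH:7]=[N+:9]=[N-:1].C/[N:5]=[CH:6]/CCC#N>>COC(=O)[C@@H:7]1[N:9]=[N:1][N:5](C)[C@H:6]1CCC#N`. As drawn, from left to right, this step is a 1,3-dipolar cycloaddition of a diazo compound to an imine.

On the left, C7 of the diazo compound carries one hydrogen and the methyl ester group, whose carbonyl carbon is bonded directly to C7. C7 is doubly bonded to N9, and N9 is doubly bonded to the terminal N1. N9 bears a formal positive charge and N1 a formal negative charge. The imine has its double bond between N5 and C6. N5 carries a methyl group. C6 carries one hydrogen and a chain of two methylene groups that ends in the cyano group, whose carbon lies three bonds from C6.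

Now pair the ends of the two molecules. The carbon end of the diazo compound, C7, meets C6 of the imine, and C7-C6 forms as a new carbon-carbon bond. The terminal nitrogen N1 meets N5, and N1-N5 forms as a new nitrogen-nitrogen bond. Two bonds form in the same step. C7-N9 drops to a single bond, and C6-N5 drops to a single bond. N9-N1 is drawn as a double bond on both sides of the arrow.

What is new on the right is a ring of five atoms, closed by the two new bonds and carrying no formal charges. C7 and C6 are now stereocentres as drawn, each keeping its hydrogen and its substituent, and N5 bears its methyl group and three single bonds.

The geometries come from B3LYP-D3(BJ)/def2-SVP; the barriers, electronic energies in the gas phase, count from the separated molecules. From B3LYP/def2-SVP to B3LYP-D3(BJ)/def2-SVP this step's barrier goes from 27.5 kcal/mol to 17.8 kcal/mol: by -9.7 kcal/mol. Of its class 54 steps are computed alike: for them that move has a median of -8.5 kcal/mol, and eight of ten lie between -10.2 kcal/mol and -6.6 kcal/mol: this step lies inside that span. A next step of this class computed alike: its barrier at B3LYP/def2-SVP plus the class's median, give or take 1.9 kcal/mol, is what to expect at B3LYP-D3(BJ)/def2-SVP: it held in eight of ten or more of these steps. On this step itself 27.5 kcal/mol with the median added gives 19.0 kcal/mol, 1.2 kcal/mol from the 17.8 kcal/mol at B3LYP-D3(BJ)/def2-SVP: within that allowance; taken as it is, the barrier at B3LYP/def2-SVP misses that at B3LYP-D3(BJ)/def2-SVP by 9.7 kcal/mol; this step is one of the 54 steps counted.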